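`CC1(C)[C@@H](Cl)[C@H:7]2[CH:4]=[CH:3][C@@H:1]1[C:5](=O)[O:2]2>>O=[C:5]=[O:2].CC1(C)[C@@H](Cl)[CH:7]=[CH:4][CH:3]=[CH:1]1`

`CC1(C)[C@@H](C=O)[C@H:7]2[CH:4]=[CH:3][C@@H:1]1[C:5](=O)[O:2]2>>O=[C:5]=[O:2].CC1(C)[C@@H](C=O)[CH:7]=[CH:4][CH:3]=[CH:1]1`

Each of the two reactions drawn here, read from left to right, is a retro-Diels-Alder loss of carbon dioxide from the bicyclic adduct of a 2-pyrone and an alkene.

The single change between the two structures is one group on one ring carbon: the chloro member has a chlorine atom there, the formyl member a formyl group. That carbon has no label and also bears a hydrogen. The rest of the drawing is the same in both members. Each reactant is a six-membered carbon ring spanned by a cyclic ester bridge. C1 and C7 are the bridgeheads: C1 holds the carbonyl carbon C5, C7 holds the ring oxygen O2, and C3 and C4 form a two-carbon bridge with a double bond. The remaining bridge is a carbon with two methyl groups, bonded to C1, and the carbon with the changed group, bonded to C7. Two bonds break, C1-C5 and C7-O2, and no bond forms between atoms that were apart. C1-C3 and C4-C7 rise to double bonds, C3-C4 drops to a single bond, and O2-C5 rises to a double bond. The changed group stands next to C7, an atom with a breaking bond. C5 and O2 leave with the carbonyl oxygen as carbon dioxide. The other product is a cyclohexadiene with double bonds at C1-C3 and C4-C7, and the two methyl groups and the changed group stay on its two saturated ring carbons.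

Gaps of 1.0 kcal/mol or less are left uncalled; for either member a barrier is the height above the reactant at its lowest located minimum; the barriers are given in electronic energy, in the gas phase; each structure is the one optimised at B3LYP-D3(BJ)/def2-SVP, whatever the level of its energy.

The chloro member comes to a barrier of 32.1 kcal/mol at B3LYP-D3(BJ)/def2-SVP, the formyl member to one of 34.5 kcal/mol; the gap is 2.4 kcal/mol, and the lower barrier is the chloro member's.

The barriers at ωB97M-V/def2-TZVP are 39.3 kcal/mol for the chloro member and 41.0 kcal/mol for the formyl member: the two lie 1.7 kcal/mol apart, and the chloro member has the lower barrier.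

The chloro member's barrier moves by +7.2 kcal/mol from B3LYP-D3(BJ)/def2-SVP to ωB97M-V/def2-TZVP, the formyl member's by +6.5 kcal/mol: the gap (the formyl member's barrier less the chloro member's) goes from +2.4 kcal/mol to +1.7 kcal/mol and so moves by 0.7 kcal/mol.

Among 115 counted pairs that 117 reactions of the class form, the same change of level moves a barrier by 7.0 kcal/mol in the median and a pair's gap by 0.2 kcal/mol, sizes without sign; eight of ten gaps move by 0.4 kcal/mol or less; taken over the 26 pairs whose gap is called at B3LYP-D3(BJ)/def2-SVP: the same order at ωB97M-V/def2-TZVP in 19, the other order in none, too close to call in 7; this pair is among those counted.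

Should a further pair of this class come up, carry the gap over from B3LYP-D3(BJ)/def2-SVP to ωB97M-V/def2-TZVP unchanged and allow 0.4 kcal/mol, which covers eight cases of ten; a single barrier is another matter: its median move, 7.0 kcal/mol, is at least twice the gap's, 0.2 kcal/mol; these numbers leave aside how near either level comes to the truth.

This pair's own move of the gap, 0.7 kcal/mol, lies beyond the 0.4 kcal/mol that covers eight cases of ten; the pair's order holds: the chloro member has the lower barrier at B3LYP-D3(BJ)/def2-SVP and at ωB97M-V/def2-TZVP.

How often such an estimate holds was counted on some computed cases of the class; for further cases it may hold less often.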